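`C[Se@@:8](=[O:1])[C@:6](C)(CCc1ccco1)[CH3:2]`

I start with what is attached to selenium. Se8 holds O1, a methyl group and C6. C6 is a fully substituted carbon: besides Se8 it carries a methyl group, a two-carbon chain ending in a furan ring, and C2, a further methyl carbon whose hydrogens include H2. So the oxygen on Se8 and the hydrogens on C2 are separated in the drawing by only Se8, C6 and C2. The furan ring and its chain sit away from these atoms as drawn.

The step is `C[Se@@:8](=[O:1])[C@:6](C)(CCc1ccco1)[CH3:2]>>C[Se:8][OH:1].C[C:6](CCc1ccco1)=[CH2:2]`.

Reading across the arrow, H2 leaves C2 and ends up on O1. The H2-O1 bond forms, H2-C2 breaks, C6-Se8 breaks, O1-Se8 drops to a single bond, and C2-C6 rises to a double bond. Selenium leaves with its methyl group and the oxygen, and the carbon skeleton remains as an alkene with the furan ring untouched.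

The step drawn here, read from left to right, is a selenoxide syn elimination.

Two practical questions are open. How high is the barrier to this step, and what is the reaction energy? And how far do those numbers differ from one level of theory to another? I never read a barrier without its level attached, and here the same saddle point can be read at three.

The saddle point and the minima on both sides were optimised at B3LYP-D3(BJ)/def2-SVP, and every other level here is a single point on those geometries. The setting, unless another is named: electronic energy, B3LYP-D3(BJ)/def2-SVP, the gas phase, with a barrier measured from the reactant at its lowest located minimum.

The calculation puts this step at a barrier of 17.5 kcal/mol in electronic energy above the reactant at its lowest located minimum at B3LYP-D3(BJ)/def2-SVP in the gas phase. For the overall reaction it has a 4.3 kcal/mol reaction energy in electronic energy between the separate, relaxed molecules of the two sides at B3LYP-D3(BJ)/def2-SVP in the gas phase.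

Now the functional stays and the basis set is swapped. What stands for the step there? On the same geometries the step has a barrier of 20.0 kcal/mol in electronic energy above the reactant at its lowest located minimum at B3LYP-D3(BJ)/def2-TZVP//B3LYP-D3(BJ)/def2-SVP in the gas phase. The overall reaction comes with a 2.8 kcal/mol reaction energy in electronic energy between the separate, relaxed molecules of the two sides at B3LYP-D3(BJ)/def2-TZVP//B3LYP-D3(BJ)/def2-SVP in the gas phase. Set against the starting level, in electronic energy in the gas phase, the change from B3LYP-D3(BJ)/def2-SVP to B3LYP-D3(BJ)/def2-TZVP//B3LYP-D3(BJ)/def2-SVP raises the barrier, counted from the reactant at its lowest located minimum, by 2.5 kcal/mol.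

The last level keeps that basis set and takes another functional. What does the same saddle point give there? On those geometries the step shows a barrier of 25.2 kcal/mol in electronic energy above the reactant at its lowest located minimum at M06-2X/def2-TZVP//B3LYP-D3(BJ)/def2-SVP in the gas phase. For the overall reaction there is a 1.8 kcal/mol reaction energy in electronic energy between the separate, relaxed molecules of the two sides at M06-2X/def2-TZVP//B3LYP-D3(BJ)/def2-SVP in the gas phase. Set against the starting level once again, in electronic energy in the gas phase, the change from B3LYP-D3(BJ)/def2-SVP to M06-2X/def2-TZVP//B3LYP-D3(BJ)/def2-SVP raises the barrier, counted from the reactant at its lowest located minimum, by 7.7 kcal/mol.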